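Which groups sit on the reacting atoms of `CC(C)(C)[n:1]1[n:9][cH:8][n:2][n:6]1>>CC(C)(C)[N-:1][N+:9]#[CH:8].[N:2]#[N:6]`? A tert-butyl group sits on N1, bound through its quaternary carbon. C8 carries a hydrogen. N9, N2 and N6 carry no group at all.

What kind of ring holds these atoms? The reactant is a five-membered ring of four nitrogens and one carbon, a tetrazole. Going round it from the substituted nitrogen, the atoms come in the order N1, N9, C8, N2, N6, and N6 is bonded to N1. So N1 has two nitrogen neighbours, N9 and N6, and C8 stands between N9 and N2.

Which bonds must break? The drawn products answer that. N2 and N6 leave as a molecule of dinitrogen, `[N:2]#[N:6]`. For that, two ring bonds break: C8-N2 and N1-N6. The ring opens at these two bonds, and what remains is the open chain `[CH:8]#[N+:9][N-:1]C(C)(C)C`, with the tert-butyl group on N1, N1 joined to N9, N9 joined to C8, and the hydrogen on C8.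

How is that chain drawn? N1 bears a formal negative charge and N9 a formal positive charge, and N9 is triply bonded to C8. The chain is neutral overall. N2 and N6 are triply bonded in the dinitrogen.

Does any new connection appear? Every link between labelled atoms in the products already stands in the ring, so this step is a pure fragmentation: one molecule gives two.

How high is the saddle point between the ring and the two fragments? Energies are electronic, at B3LYP-D3(BJ)/def2-SVP; the barrier is counted from the minimum at the reactant end of the path; each number in a solvent rests on single points at the gas-phase geometries and is set against the gas phase; 0.5 kcal/mol or less counts as about the same. For this fragmentation the calculation finds a barrier of 45.5 kcal/mol in the gas phase.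

The conductor-like model raises the barrier by 3.0 kcal/mol in acetonitrile and raises it by 1.7 kcal/mol in toluene. SMD raises the barrier by 4.6 kcal/mol in acetonitrile and raises it by 3.2 kcal/mol in toluene. For acetonitrile SMD leaves the barrier 1.6 kcal/mol above the conductor-like model's, the larger of the two gaps between the models.

The charges are IAO charges. The labelled atoms are the five ring atoms N1, N9, C8, N2 and N6; at them C8-N2 and N1-N6 break, and C8-N9, N6-N2 and N9-N1 change their bond order. Signs aside, the labelled atoms bear 0.34 e less charge at the transition state than at the reactant end of the path. Of every 100 steps computed alike whose labelled atoms bear over 0.10 e less charge, signs aside, at the transition state, acetonitrile in the conductor-like model lowers the barrier in 31, leaves it about the same in 35 and raises it in 34: this step is one of the 34 with the higher barrier; in SMD acetonitrile raises this step's barrier.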